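Study note, straight from the drawing: on the left a five-membered ring sits on the methylene end of a chain, and that chain runs through another methylene to a methyl ketone: `CC(=O)C[CH2:1][c:6]1[n:8][o:9][c:5](=O)[o:3]1>>CC(=O)C[CH2:1][N:8]=[C:6]=[O:3].O=[C:5]=[O:9]`. As drawn, from left to right, this step is a loss of carbon dioxide from a dioxazolone to an isocyanate (the Lossen type).

The ring carbon bearing the chain is C6, and the methylene on it is C1. Round the ring, C6 is bonded to N8 and O3, N8 to O9, O9 to C5, and C5 to O3; C5 also carries a carbonyl oxygen with no label. N8 has ring neighbours alone on the left. The right side holds two molecules. One is the isocyanate, with N8, C6 and O3 in a row, double bonds from N8 to C6 and from C6 to O3, and the ketone chain attached at N8 through C1. The other is carbon dioxide, built from C5, O9 and the unlabelled oxygen. C1 passes from C6 to N8: C1-C6 breaks and C1-N8 forms. In the ring, N8-O9 breaks and C5-O3 breaks. C6-O3 rises to a double bond, and O9-C5 rises to a double bond.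

By reaction energy is meant the difference between the separate, relaxed molecules of the two sides; the energies are electronic, in the gas phase; both levels are run on one set of geometries, from B3LYP-D3(BJ)/def2-SVP. This step's reaction energy is -38.7 kcal/mol at B3LYP-D3(BJ)/def2-SVP and -35.4 kcal/mol at ωB97M-V/def2-TZVP, a shift of +3.3 kcal/mol. Over 256 counted steps of this class, shifts run from +2.8 kcal/mol to +3.5 kcal/mol in eight cases of ten, with a median of +3.1 kcal/mol; among those counted, this step lies inside that span. For a further step of this class, add 3.1 kcal/mol to the value at B3LYP-D3(BJ)/def2-SVP, and the result estimates that step's reaction energy at ωB97M-V/def2-TZVP, give or take 0.4 kcal/mol, that span's farthest reach from its median; the margin is on the shift between the two levels alone, not on how accurate either level is. This step by the rule: -38.7 kcal/mol plus 3.1 kcal/mol comes to -35.6 kcal/mol, where ωB97M-V/def2-TZVP gives -35.4 kcal/mol, a gap of 0.2 kcal/mol, inside the margin.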